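Draw the two partners and read the groups off them. `O=C1CC[N+:1](=[CH2:3])[N-:6]1` is a five-membered ring: N1 carries the formal plus charge and a double bond out to the methylene carbon C3, while N6 carries the formal minus charge and sits right next to the ring carbonyl. The other partner, `CCC(=O)/[CH:8]=[CH:4]\C`, is a cis alkene in which C8 bears the propanoyl group and C4 bears a methyl group. So one partner offers a carbon end and a nitrogen end, and the other offers two carbons with different groups on them.

That gives a fork. Pairing C3 with C4 and N6 with C8 makes the propanoyl-bearing carbon at nitrogen products: `O=C1CC[N+:1](=[CH2:3])[N-:6]1.CCC(=O)/[CH:8]=[CH:4]\C>>CCC(=O)[C@H:8]1[N:6]2C(=O)CC[N:1]2[CH2:3][C@H:4]1C`. Pairing C3 with C8 and N6 with C4 makes the propanoyl-bearing carbon at carbon products: `O=C1CC[N+:1](=[CH2:3])[N-:6]1.CCC(=O)/[CH:8]=[CH:4]\C>>CCC(=O)[C@@H:8]1[CH2:3][N:1]2CCC(=O)[N:6]2[C@@H:4]1C`. Either way two new bonds form, C3-N1 drops to a single bond and the alkene bond drops to a single bond. Each pairing comes in two shapes, exo and endo, four paths in all. In the endo paths the propanoyl group points to the side of the dipole's middle atom; in the exo paths it points away from it.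

The forecaster reasoned that the propanoyl group would make C4 the electrophilic carbon, but it mistook C3 for the electron-rich end of the dipole, which in an azomethine imine like this one is the end nitrogen, N6. From that mistaken premise it reasoned that C3 on C4 with N6 on C8 would be the matched pairing, and that the reverse pairing should cost appreciably more. The forecaster thought that the endo arrangement would let the propanoyl carbonyl interact with the dipole's ring, and that endo at nitrogen should therefore come lowest with exo at nitrogen second. The forecaster expected that exo at carbon would be third, and that endo at carbon would be highest because it would combine what seemed, on the same mistaken premise, the wrong polarity with the acyl group pressed against the ring.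

What follows is electronic energy at ωB97M-V/def2-TZVP on geometries from B3LYP-D3(BJ)/def2-SVP in the gas phase, with each barrier counted from the separated molecules, wherever nothing else is named. On the order of the four barriers, the blind forecast that the barriers would rise in the order the endo propanoyl-bearing carbon at nitrogen path, the exo propanoyl-bearing carbon at nitrogen path, the exo propanoyl-bearing carbon at carbon path and the endo propanoyl-bearing carbon at carbon path does not hold: in rising order of the barrier in electronic energy above the separated molecules at ωB97M-V/def2-TZVP//B3LYP-D3(BJ)/def2-SVP in the gas phase: the exo propanoyl-bearing carbon at carbon path, 4.4 kcal/mol, and the endo propanoyl-bearing carbon at nitrogen path, 4.5 kcal/mol, about the same; the endo propanoyl-bearing carbon at carbon path, 5.8 kcal/mol, and the exo propanoyl-bearing carbon at nitrogen path, 6.2 kcal/mol, about the same.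

What do the four saddle points look like? For the bonds and atoms there, the charges are IAO charges and the bond orders are of Wiberg's kind, in the IAO basis, at B3LYP-D3(BJ)/def2-SVP. Start with the pairing of C3 and C4. The optimised structure has lengths of 2.04 Å for C3-C4 and 2.40 Å for N6-C8 at the transition state of the exo propanoyl-bearing carbon at nitrogen path, and at the transition state of the exo propanoyl-bearing carbon at nitrogen path, N6-C8 is less advanced than C3-C4. Next comes lengths of 1.99 Å for C3-C4 and 2.48 Å for N6-C8 at the transition state of the endo propanoyl-bearing carbon at nitrogen path, and C3-C4 is further along than N6-C8 at the transition state of the endo propanoyl-bearing carbon at nitrogen path.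

Now the other pairing, with C3 on C8. Here the calculation has lengths of 2.26 Å for C3-C8 and 2.10 Å for N6-C4 at the transition state of the exo propanoyl-bearing carbon at carbon path, and at the transition state of the exo propanoyl-bearing carbon at carbon path, N6-C4 and C3-C8 are about equally far along. Beside it stands lengths of 2.19 Å for C3-C8 and 2.09 Å for N6-C4 at the transition state of the endo propanoyl-bearing carbon at carbon path, and N6-C4 and C3-C8 are about equally far along at the transition state of the endo propanoyl-bearing carbon at carbon path. The transition state is early in all four paths.

Then the two alkene carbons themselves. The computed charges include -0.26 e on C8 at the transition state of the exo propanoyl-bearing carbon at carbon path and -0.02 e on C4. The same two carbons carry -0.18 e on C8 at the transition state of the endo propanoyl-bearing carbon at nitrogen path and -0.10 e on C4.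

Back to the energies, one pair of paths at a time. The barrier in electronic energy above the separated molecules at ωB97M-V/def2-TZVP//B3LYP-D3(BJ)/def2-SVP in the gas phase of the endo propanoyl-bearing carbon at nitrogen path and that of the exo propanoyl-bearing carbon at carbon path lie 0.1 kcal/mol apart, which counts as about the same. The exo propanoyl-bearing carbon at carbon path and the endo propanoyl-bearing carbon at nitrogen path lie too close to name a winner. Turning to the exo pair, the barrier in electronic energy above the separated molecules at ωB97M-V/def2-TZVP//B3LYP-D3(BJ)/def2-SVP in the gas phase of the exo propanoyl-bearing carbon at nitrogen path lies 1.8 kcal/mol above that of the exo propanoyl-bearing carbon at carbon path. For the two paths with the propanoyl-bearing carbon at carbon, the barrier in electronic energy above the separated molecules at ωB97M-V/def2-TZVP//B3LYP-D3(BJ)/def2-SVP in the gas phase of the endo propanoyl-bearing carbon at carbon path lies 1.4 kcal/mol above that of the exo propanoyl-bearing carbon at carbon path. The four barriers span a range of 1.8 kcal/mol between the lowest and the highest value of the barrier in electronic energy above the separated molecules at ωB97M-V/def2-TZVP//B3LYP-D3(BJ)/def2-SVP in the gas phase in the series.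

Last, the products. For the four ring systems, in rising order of the reaction energy in electronic energy between the separate, relaxed molecules of the two sides at ωB97M-V/def2-TZVP//B3LYP-D3(BJ)/def2-SVP in the gas phase: the endo propanoyl-bearing carbon at nitrogen path, -45.6 kcal/mol, and the exo propanoyl-bearing carbon at nitrogen path, -45.6 kcal/mol, and the endo propanoyl-bearing carbon at carbon path, -44.7 kcal/mol, and the exo propanoyl-bearing carbon at carbon path, -44.7 kcal/mol, about the same.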